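`CC[N+:2](=[CH2:5])[O-:7].FC[C:8]#[CH:9]>>CC[N:2]1[CH2:5][CH:9]=[C:8](CF)[O:7]1`

`CC[N+:2](=[CH2:5])[O-:7].CCOC[C:8]#[CH:9]>>CCOC[C:8]1=[CH:9][CH2:5][N:2](CC)[O:7]1`

Taken from left to right as drawn, the one reaction is a 1,3-dipolar cycloaddition of a nitrone to an alkyne and so is the other.

The fluoro member and the ethoxy member start from the same nitrone, `[CH2:5]=[N+:2]([O-:7])CC`. In it, N2 carries an ethyl group and the positive charge, has a double bond to the methylene carbon C5, and has a single bond to O7, which carries the negative charge. The second molecule on the left-hand side of each reaction is a terminal alkyne, with its triple bond between C8 and C9; C9 carries a hydrogen, and C8 carries the substituted methylene carbon.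

The right-hand side of each reaction is a single neutral molecule with a five-membered ring, running from N2 through C5, C9, C8 and O7 and back to N2. It has two new bonds, C5-C9 and O7-C8. C5-N2 drops to a single bond, and C9-C8, triple on the left, is a double bond in the ring. The formal charges on N2 and O7 are gone.

The one group that changes is on the methylene carbon bonded to C8: a fluorine atom in the fluoro member, an ethoxy group in the ethoxy member. On each side of the reaction, that methylene carbon stands between the group and C8.

For both members the reaction energy is taken between the separate, relaxed molecules of the two sides, right-hand side less left-hand side; the structures of reactants and products were optimised once, at B3LYP-D3(BJ)/def2-SVP, and both levels use them; gas phase and electronic energy are common to the four reaction energies; which member has the lower, that is the more negative, reaction energy is said only for differences above 1.0 kcal/mol.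

The fluoro member's reaction energy at B3LYP-D3(BJ)/def2-SVP amounts to -52.6 kcal/mol, the ethoxy member's to -51.5 kcal/mol; the fluoro member's reaction energy is the lower of the two, by 1.1 kcal/mol.

At ωB97M-V/def2-TZVP the reaction energy of the fluoro member is -52.9 kcal/mol and that of the ethoxy member -51.3 kcal/mol, so that the fluoro member lies 1.6 kcal/mol lower.

The ethoxy member's reaction energy less the fluoro member's equals the energy of an exchange on paper, in which the ethoxy member's reaction runs forwards and the fluoro member's backwards.

Between B3LYP-D3(BJ)/def2-SVP and ωB97M-V/def2-TZVP the shifts in reaction energy are -0.3 kcal/mol for the fluoro member, +0.2 kcal/mol for the ethoxy member; that takes the difference from +1.1 kcal/mol to +1.6 kcal/mol: a change of 0.5 kcal/mol.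

From 297 reactions of this class 293 pairs were formed and counted: this change of level shifts a reaction energy by 0.9 kcal/mol and the difference within a pair by 0.7 kcal/mol, median sizes; in eight pairs out of ten the difference changes by at most 1.9 kcal/mol; 188 pairs can be ranked at B3LYP-D3(BJ)/def2-SVP, and at ωB97M-V/def2-TZVP the ranking is unchanged in 174, reversed in none and lost, as too close, in 14; this pair was itself counted.

If the pair is a new one of this class, carry the difference at B3LYP-D3(BJ)/def2-SVP over unchanged; eight times out of ten the difference at ωB97M-V/def2-TZVP lies within 1.9 kcal/mol of that; in 174 of the 188 ranked pairs the lower member stays the same; the 0.7 kcal/mol of a difference compares with 0.9 kcal/mol for a reaction energy on its own: larger, though not double; agreement between the two settings is counted; the accuracy of either level is a separate matter.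

In this pair the difference changes by 0.5 kcal/mol, within the rule's 1.9 kcal/mol; and the fluoro member keeps the lower reaction energy from B3LYP-D3(BJ)/def2-SVP to ωB97M-V/def2-TZVP.

How often such an estimate holds was counted on some computed cases of the class; for further cases it may hold less often.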